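For the step `CS(=O)(=O)[N:2]=[N+:1]=[N-:4].OC[C:5]#[CH:9]>>CS(=O)(=O)[n:2]1[n:1][n:4][c:5](CO)[cH:9]1`, how high is the barrier, and how far does that number differ from one level of theory to the next? Two bonds have to be made, N2-C9 and N4-C5, and none has to be broken outright. C5 and C9 stay joined, and the three nitrogens N2, N1 and N4 stay linked in a chain. N2 carries the methanesulfonyl group, C5 carries the hydroxymethyl group, and C9 keeps its hydrogen. With both new bonds in place, the chain and the carbon pair close a five-membered ring of three nitrogens and two carbons. As drawn, from left to right, this step is a 1,3-dipolar cycloaddition of an azide to an alkyne.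

The saddle point and the minima on both sides were optimised at B3LYP-D3(BJ)/def2-SVP, and every other level below is a single point on those structures. Two questions are open: how high is the saddle point, and what is the reaction energy? What follows is electronic energy at B3LYP-D3(BJ)/def2-SVP in the gas phase, with each barrier counted from the separated molecules, wherever nothing else is named. The calculation gives a 12.1 kcal/mol barrier above the separated molecules, in electronic energy at B3LYP-D3(BJ)/def2-SVP in the gas phase. For the complete step it finds a reaction energy that comes to -69.9 kcal/mol between the separate, relaxed molecules of the two sides, in electronic energy at B3LYP-D3(BJ)/def2-SVP in the gas phase.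

What part does the dispersion term play in that barrier? At B3LYP-D3(BJ)/def2-SVP, in electronic energy, the D3(BJ) dispersion term lowers the barrier, counted from the separated molecules, by 5.7 kcal/mol. The first single point leaves that term out. It yields a 17.8 kcal/mol barrier above the separated molecules, in electronic energy at B3LYP/def2-SVP//B3LYP-D3(BJ)/def2-SVP in the gas phase. The two sides of the step then stand apart by a reaction energy that comes to -64.2 kcal/mol between the separate, relaxed molecules of the two sides, in electronic energy at B3LYP/def2-SVP//B3LYP-D3(BJ)/def2-SVP in the gas phase.

What happens when the basis set changes and the functional stays? This single point gives a 16.4 kcal/mol barrier above the separated molecules, in electronic energy at B3LYP-D3(BJ)/def2-TZVP//B3LYP-D3(BJ)/def2-SVP in the gas phase. Its energy for the complete step is a reaction energy that comes to -60.6 kcal/mol between the separate, relaxed molecules of the two sides, in electronic energy at B3LYP-D3(BJ)/def2-TZVP//B3LYP-D3(BJ)/def2-SVP in the gas phase. In electronic energy in the gas phase, the change from B3LYP-D3(BJ)/def2-SVP to B3LYP-D3(BJ)/def2-TZVP//B3LYP-D3(BJ)/def2-SVP raises the barrier, counted from the separated molecules, by 4.3 kcal/mol.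

Now the basis set stays and another functional takes over. The step has a 15.8 kcal/mol barrier above the separated molecules, in electronic energy at PBE0-D3(BJ)/def2-TZVP//B3LYP-D3(BJ)/def2-SVP in the gas phase. Beside it stands a reaction energy that comes to -71.3 kcal/mol between the separate, relaxed molecules of the two sides, in electronic energy at PBE0-D3(BJ)/def2-TZVP//B3LYP-D3(BJ)/def2-SVP in the gas phase. In electronic energy in the gas phase, the change from B3LYP-D3(BJ)/def2-SVP to PBE0-D3(BJ)/def2-TZVP//B3LYP-D3(BJ)/def2-SVP raises the barrier, counted from the separated molecules, by 3.7 kcal/mol.

A third functional on that basis set comes next. Here the step shows an 18.8 kcal/mol barrier above the separated molecules, in electronic energy at ωB97M-V/def2-TZVP//B3LYP-D3(BJ)/def2-SVP in the gas phase. The two sides are separated by a reaction energy that comes to -67.8 kcal/mol between the separate, relaxed molecules of the two sides, in electronic energy at ωB97M-V/def2-TZVP//B3LYP-D3(BJ)/def2-SVP in the gas phase. In electronic energy in the gas phase, the change from B3LYP-D3(BJ)/def2-SVP to ωB97M-V/def2-TZVP//B3LYP-D3(BJ)/def2-SVP raises the barrier, counted from the separated molecules, by 6.7 kcal/mol.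

The last single point returns to the basis set of the optimisation, with a fourth functional. It yields a 16.6 kcal/mol barrier above the separated molecules, in electronic energy at ωB97X-D/def2-SVP//B3LYP-D3(BJ)/def2-SVP in the gas phase. For the complete step there is a reaction energy that comes to -76.3 kcal/mol between the separate, relaxed molecules of the two sides, in electronic energy at ωB97X-D/def2-SVP//B3LYP-D3(BJ)/def2-SVP in the gas phase. In electronic energy in the gas phase, the change from B3LYP-D3(BJ)/def2-SVP to ωB97X-D/def2-SVP//B3LYP-D3(BJ)/def2-SVP raises the barrier, counted from the separated molecules, by 4.5 kcal/mol.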